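Let us put the step on the board and look at what sits on the reacting atoms: `FC(F)[CH2:8][OH:5].CC[C:1](C(F)F)=[O:9]>>FC(F)[CH:8]=[O:5].CC[C@@H:1](C(F)F)[OH:9]`. On the left, C8 carries O5, H8, another hydrogen and a difluoromethyl group, and O5 carries H5. In the partner, C1 is the carbonyl carbon, with O9 double-bonded to it, and its other two neighbours are an ethyl group and a difluoromethyl group. So each of the two reacting carbons has a difluoromethyl group right next to it. Now we trace the hydrogens across the arrow. H8 ends up on C1, and H5 ends up on O9. Two bonds form, H8-C1 and H5-O9, and two break, H8-C8 and O5-H5. On the right, C8-O5 rises to a double bond and C1-O9 drops to a single bond.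

As drawn, from left to right, this step is an uncatalysed transfer of two hydrogens from an alcohol to a carbonyl group.

We have three questions for the board. How high is the barrier at the level that gives us the geometries? What barrier does each other level give on those same structures? And how far does each of those numbers lie from the first one?

The saddle point and the minima on both sides are optimised at B3LYP-D3(BJ)/def2-SVP in the gas phase, and every other level here is a single point on those geometries. What follows is electronic energy at B3LYP-D3(BJ)/def2-SVP in the gas phase, with each barrier counted from the separated molecules, wherever nothing else is named. For the geometry's own level, the calculation finds a 22.2 kcal/mol barrier in electronic energy above the separated molecules at B3LYP-D3(BJ)/def2-SVP in the gas phase. Our first single point brings a 27.9 kcal/mol barrier in electronic energy above the separated molecules at B3LYP/def2-SVP//B3LYP-D3(BJ)/def2-SVP in the gas phase. The next one, on another basis set, comes out as a 25.2 kcal/mol barrier in electronic energy above the separated molecules at B3LYP-D3(BJ)/6-31G(d)//B3LYP-D3(BJ)/def2-SVP in the gas phase. The third, on a further basis set, has a 29.5 kcal/mol barrier in electronic energy above the separated molecules at B3LYP-D3(BJ)/def2-TZVP//B3LYP-D3(BJ)/def2-SVP in the gas phase.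

What about the two sides themselves, once the molecules stand apart? We begin again with the geometry's own level, where the calculation has a reaction energy of 5.9 kcal/mol in electronic energy between the separate, relaxed molecules of the two sides at B3LYP-D3(BJ)/def2-SVP in the gas phase. Our first single point brings a reaction energy of 6.2 kcal/mol in electronic energy between the separate, relaxed molecules of the two sides at B3LYP/def2-SVP//B3LYP-D3(BJ)/def2-SVP in the gas phase. Next on the board comes a reaction energy of 6.1 kcal/mol in electronic energy between the separate, relaxed molecules of the two sides at B3LYP-D3(BJ)/6-31G(d)//B3LYP-D3(BJ)/def2-SVP in the gas phase. The third entry is a reaction energy of 5.9 kcal/mol in electronic energy between the separate, relaxed molecules of the two sides at B3LYP-D3(BJ)/def2-TZVP//B3LYP-D3(BJ)/def2-SVP in the gas phase.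

Now we return to the barrier and take the levels in the same order, each one set beside the geometry's own. Going from B3LYP-D3(BJ)/def2-SVP to B3LYP/def2-SVP//B3LYP-D3(BJ)/def2-SVP, in electronic energy in the gas phase, raises the barrier, counted from the separated molecules, by 5.7 kcal/mol. Next in the order, going from B3LYP-D3(BJ)/def2-SVP to B3LYP-D3(BJ)/6-31G(d)//B3LYP-D3(BJ)/def2-SVP, in electronic energy in the gas phase, raises the barrier, counted from the separated molecules, by 3.0 kcal/mol. And finally, going from B3LYP-D3(BJ)/def2-SVP to B3LYP-D3(BJ)/def2-TZVP//B3LYP-D3(BJ)/def2-SVP, in electronic energy in the gas phase, raises the barrier, counted from the separated molecules, by 7.3 kcal/mol.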